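`O=[C:13]1[CH:12]=[CH:11][CH2:4][NH:6]1>>[O-][C:13]1=[CH:12][CH2:11][CH:4]=[NH+:6]1`: C11-H4 forms and C4-H4 breaks, one bond of each kind, and both run from a carbon to the same hydrogen. This is the first reaction. `C[C:9]([C:14](=[O:3])[OH:15])=[C:1](N)N>>C[C:9](=[C:14]=[O:3])[C:1](N)(N)[OH:15]`: C1-O15 forms and C14-O15 breaks, again one of each, and here the atom that changes its partner is an oxygen that keeps its own hydrogen throughout. This is the second reaction. Reading them the way I read any scheme, I walk round each molecule in turn.

The starting material of the first reaction is a small unsaturated lactam, a ring of five atoms made of one nitrogen and four carbons. Going round from the nitrogen N6, which carries one hydrogen, one meets the carbonyl carbon C13, then the two alkene carbons C12 and C11, each with one hydrogen, then the methylene carbon C4, which closes the circle back to N6. H4 is one of the two hydrogens on C4. C4 and C11 are direct neighbours in the ring, and H4 steps from the one to the other. The double bonds are redrawn around that step. C11-C12 drops to a single bond, C13-C12 rises to a double bond, and N6-C4 rises to a double bond. In the product `[O-][C:13]1=[CH:12][CH2:11][CH:4]=[NH+:6]1` C11 is now the methylene carbon, C4 keeps one hydrogen and is doubly bonded to N6, and the drawing puts a positive formal charge on that nitrogen and a negative one on the oxygen, which is now singly bonded to C13. New at the end are a carbon-nitrogen double bond, an oxygen with a negative charge, and a pair of formal charges in a molecule that began with none. Gone are the amide carbonyl group as drawn and the methylene group beside the nitrogen.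

The starting material of the second reaction, `C[C:9]([C:14](=[O:3])[OH:15])=[C:1](N)N`, is an open chain. C9 sits in the middle and bears three things: a methyl group, the carboxylic acid carbon C14, and a double bond to C1. C1 bears two amino groups. C14 has the carbonyl oxygen O3 and the hydroxyl oxygen O15. The hydroxyl group goes over whole, oxygen and hydrogen, from C14 to C1, the two carbons that flank C9. C1-C9 drops to a single bond and C14-C9 rises to a double bond. The product `C[C:9](=[C:14]=[O:3])[C:1](N)(N)[OH:15]` is a ketene: C9, C14 and O3 stand in a row joined by two double bonds, C9 still has its methyl group, and C1 is now a saturated carbon with two amino groups and a hydroxyl group on it. At the transition state C1, C9, C14 and O15 form a ring of four, and O3 stands outside that ring. Gone are the carboxylic acid and the diamino alkene; new are the ketene and a carbon with three heteroatoms on it.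

Put the two drawings next to each other. In both a group leaves one carbon and lands on another carbon of the same molecule, and in both a carbon-carbon double bond moves along the skeleton. Both molecules contain nitrogen, a carbonyl group and an alkene. The first reaction takes place in a ring, and the ring is still there at the end; the second reaction takes place in an open chain, and the chain stays open. In the first reaction the traveller is a bare hydrogen and it goes to the next carbon; in the second reaction it is a hydroxyl group and it skips over one carbon. The first reaction ends in a structure drawn with two formal charges, the second reaction in a neutral ketene. The nitrogen of the first reaction takes part in the bonds that are redrawn; the amino groups of the second reaction are drawn alike on both sides. The two molecules also differ in size and in their count of hydrogens.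

As to what goes in, what moves and what comes out, in the first reaction a hydrogen is among the atoms whose bonds form or break, in the second reaction none is; both start from one molecule and end as one. The level is ωB97M-V/def2-TZVP on geometries from B3LYP-D3(BJ)/def2-SVP in the gas phase throughout; each barrier is counted from the minimum at the reactant end of the path. A frequency calculation at B3LYP-D3(BJ)/def2-SVP gives the zero-point and thermal terms; the temperature is 298.15 K. From electronic energy to free energy, the first reaction's barrier in kcal/mol reads 48.2 (electronic energy), 45.2 (zero-point energy added), 44.9 (enthalpy), 45.4 (free energy, harmonic, 1 atm), 45.4 (free energy, low modes after Grimme, 1 M). From electronic energy to free energy, the second reaction's barrier in kcal/mol reads 51.9 (electronic energy), 49.7 (zero-point energy added), 49.7 (enthalpy), 49.6 (free energy, harmonic, 1 atm), 49.6 (free energy, low modes after Grimme, 1 M). From 1 atm to 1 M neither free-energy barrier moves: in each reaction one species becomes one saddle point. What is left of the last step once the standard state is set aside, 0.0 in the first reaction and 0.0 kcal/mol in the second, is the low modes' treatment after Grimme.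

In the calculation on the hydrogen shift and the hydroxyl shift, counted as the first reaction's barrier less the second's, the gap is -3.7 kcal/mol in electronic energy and -4.2 kcal/mol in free energy (low modes after Grimme, 1 M): it has moved by no more than 1.0 kcal/mol. Where H4 goes from C4 to C11 in the lactam, the first reaction's zero-point step, -3.0 kcal/mol, lies between the first and the last tenth of the 830 reactions from one molecule, where a hydrogen goes from carbon to carbon: median -3.7, first and last tenth -5.2 and -2.7 kcal/mol. With the hydroxyl group going from C14 to C1 in the open-chain acid, -2.2 kcal/mol is the second reaction's zero-point step; the 2,894 reactions from one molecule with no hydrogen among the atoms whose bonds form or break, whose changing bonds close a ring of four, have a median of -1.9, with the first tenth at -3.3 and the last at -0.8 kcal/mol: it lies between the two tenths. Taking ring and chain as a pair, with zero-point energy the first reaction's barrier changes by -3.0 and the second reaction's by -2.2 kcal/mol: the lower step, by 0.8 kcal/mol, is the first reaction's. Counting bonds to hydrogen off the drawings gives five in the lactam and eight in the acid, and in the computed spectra above 2,500 cm-1 the first reaction has five modes in the reactant and four at the saddle point, the second eight and eight; in both the first count equals the number of bonds to hydrogen atoms; C4-H4, the one bond to hydrogen that breaks in the first reaction, stands beside one such mode that is missing at its saddle point; the second reaction has no bond to hydrogen that breaks and keeps every such mode. On the lactam side C4-H4 is the bond that breaks, and of the two zero-point steps the modes above 2,500 cm-1 give -4.0 in the first reaction and 0.0 kcal/mol in the second, 4.0 kcal/mol apart, the lower in the first reaction; all other modes together give +1.0 in the first and -2.2 kcal/mol in the second. Within the pair of hydrogen shift and hydroxyl shift, as in 79 of 100 pairs of this kind, the reaction with a hydrogen among the atoms whose bonds form or break has the lower zero-point step. In the first reaction the bond to hydrogen that is being broken has lost its stiff stretch at the saddle point: that motion has become the way over the barrier; half a quantum of a stretch near 3,000 cm-1, some 4 kcal/mol, is no longer there to be paid.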